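`C[C:1]1(C)[C:2](=O)[O:5][C@@H:6]1c1ccoc1>>C[C:1](C)=[CH:6]c1ccoc1.O=[C:2]=[O:5]`

`C[C:1]1(C)[C:2](=O)[O:5][C@H:6]1C1CCC1>>C[C:1](C)=[CH:6]C1CCC1.O=[C:2]=[O:5]`

The two reactions drawn here belong to one class: read from left to right, each is a loss of carbon dioxide from a beta-lactone ([2+2] cycloreversion to an alkene).

The 3-furyl member and the cyclobutyl member share one core: a four-membered lactone ring of three carbons and one oxygen, with a carbonyl group in the ring. In the labels of the drawing, the ring runs C1, C2, O5, C6 and closes back on C1. C1 carries two methyl groups, C2 is the carbonyl carbon, O5 is the ring oxygen, and C6 carries one hydrogen and the group that differs. In both members the ring bonds C1-C2 and C6-O5 break, and no bond forms between atoms that are unbonded in the reactant. C1-C6 rises to a double bond, and O5-C2 rises to a double bond. The products are carbon dioxide, built from C2, O5 and the carbonyl oxygen, and an alkene with C1 and C6 as its double-bond carbons. The one group changed stands directly on C6, an atom that loses a bond. The 3-furyl member carries there a furan ring, five-membered with one oxygen, attached through a carbon that is not next to that oxygen. The cyclobutyl member carries a saturated four-membered carbon ring, attached through one of its ring carbons.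

Each structure is optimised at B3LYP-D3(BJ)/def2-SVP, and the harmonic frequencies are computed on it at the same level; all barriers here come from one level, B3LYP-D3(BJ)/def2-SVP, in the gas phase; which barrier is the lower is said only for gaps over 1.0 kcal/mol; the zero of both barriers is the reactant at its lowest located minimum; 298.15 K and 1 atm, ideal gas, are the conditions of the free energies. In electronic energy the calculation gives 32.6 kcal/mol for the 3-furyl member and 35.5 kcal/mol for the cyclobutyl member; the gap is 2.9 kcal/mol, and the lower barrier is the 3-furyl member's. The 3-furyl member's barrier stands at 30.3 kcal/mol and the cyclobutyl member's at 32.2 kcal/mol in free energy; the gap is 1.9 kcal/mol, and the lower barrier is the 3-furyl member's. Between electronic energy and free energy the two barriers move by -2.3 kcal/mol (the 3-furyl member) and -3.3 kcal/mol (the cyclobutyl member); the gap, the cyclobutyl member's barrier less the 3-furyl member's, goes from +2.9 kcal/mol to +1.9 kcal/mol: a move of 1.0 kcal/mol. Taking the counted pairs of the class together, 196 pairs of 106 reactions, a single barrier moves by a median of 3.1 kcal/mol, the gap of a pair by a median of 0.3 kcal/mol, signs left aside; eight of ten gaps keep within 0.7 kcal/mol; where the gap is called in electronic energy, in 151 pairs, the order holds in free energy in 142, turns in none and is too close to call in 9; this pair is among those counted. With a further pair of the class in view, the gap in electronic energy stands for the gap in free energy, give or take 0.7 kcal/mol in eight cases of ten; a barrier by itself moves by 3.1 kcal/mol in the median, at least twice as far as a gap (0.3 kcal/mol); none of these numbers says how accurate the harmonic treatment is. The gap of this pair moves by 1.0 kcal/mol, which lies beyond the 0.7 kcal/mol of eight in ten; and the order stands: the lower barrier is the 3-furyl member's in electronic energy and in free energy.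

How often such an estimate holds was counted on some computed cases of the class; for further cases it may hold less often.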